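`O=c1o[cH:6][cH:9][cH:2][c:7]1F.[CH:5]#[CH:8]>>O=C1O[C@H:6]2[CH:9]=[CH:2][C@:7]1(F)[CH:5]=[CH:8]2`

`O=c1o[cH:6][cH:9][cH:2][c:7]1F.c1coc([C:8]#[CH:5])n1>>O=C1O[C@@H:6]2[CH:9]=[CH:2][C@@:7]1(F)[CH:5]=[C:8]2c1ncco1`

Taken from left to right as drawn, each of the two reactions is a Diels-Alder reaction of a 2-pyrone with an alkyne.

One change separates the two drawings: C8 bears a hydrogen in the hydrogen member and an oxazol-2-yl group in the oxazol-2-yl member. Left-hand side of each: two separate molecules, the pyrone and the alkyne. The pyrone is a six-membered ring with one ring oxygen, a carbonyl carbon beside that oxygen, and a fluorine on C7. The alkyne is the C5-C8 unit. Right-hand side of each: one bicyclic molecule. C6 and C7 are its bridgeheads, linked by three bridges of two atoms each: C9 and C2, C8 and C5, and the ring oxygen with the carbonyl carbon.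

Bond changes, for both members: two bonds form, C7-C5 and C6-C8, and no link between two atoms is gone. C2-C9 rises to a double bond. C7-C2 and C9-C6 drop to single bonds. C5-C8 is triple on the left and double on the right.

Where the group sits: the oxazol-2-yl group is attached to C8 through its ring carbon between oxygen and nitrogen, on both sides. That puts it directly on an atom whose bonds change. On the left, C8 is an alkyne carbon bonded to C5. On the right, C8 is also bonded to C6, so the group stands next to the bridgehead C6.

The four numbers rest on the structures optimised at B3LYP-D3(BJ)/def2-SVP; only the level changes; the reaction energies stay electronic and in the gas phase; one definition serves both members: right-hand side less left-hand side, taken between the separate, relaxed molecules of the two sides; lower means more negative or less positive, and a lower member is named only where the two differ by more than 1.0 kcal/mol.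

At B3LYP-D3(BJ)/def2-SVP the reaction energy of the hydrogen member is -38.7 kcal/mol and that of the oxazol-2-yl member -43.8 kcal/mol; the oxazol-2-yl member's reaction energy is the lower of the two, by 5.1 kcal/mol.

Taken at B3LYP-D3(BJ)/def2-TZVP, the reaction energy is -32.5 kcal/mol in the hydrogen member's case and -37.1 kcal/mol in the oxazol-2-yl member's: a difference of 4.6 kcal/mol, and the oxazol-2-yl member lies lower.

On paper, the oxazol-2-yl member's reaction forwards and the hydrogen member's backwards add up to an exchange, whose energy is the oxazol-2-yl member's reaction energy less the hydrogen member's.

From B3LYP-D3(BJ)/def2-SVP to B3LYP-D3(BJ)/def2-TZVP, +6.2 kcal/mol is the shift of the hydrogen member's reaction energy and +6.7 kcal/mol that of the oxazol-2-yl member's; the difference reads -5.1 kcal/mol at B3LYP-D3(BJ)/def2-SVP and -4.6 kcal/mol at B3LYP-D3(BJ)/def2-TZVP and so changes by 0.5 kcal/mol.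

For 550 counted pairs from 320 reactions of the class, the median shift of a reaction energy is 7.0 kcal/mol in size, the median change of a difference 0.6 kcal/mol; eight in ten differences change by 1.0 kcal/mol or less; 430 pairs can be ranked at B3LYP-D3(BJ)/def2-SVP, and at B3LYP-D3(BJ)/def2-TZVP the ranking is unchanged in 391, reversed in none and lost, as too close, in 39; the pairs counted for the class include this pair.

Looking ahead to the next pair of this class, estimate the difference at B3LYP-D3(BJ)/def2-TZVP by the one at B3LYP-D3(BJ)/def2-SVP; eight times out of ten the two lie within 1.0 kcal/mol; the ranking is kept in 391 of 430 ranked pairs; one reaction energy alone shifts by 7.0 kcal/mol in the median, at least double the 0.6 kcal/mol of a difference; the 1.0 kcal/mol reflects how the differences scatter, not how accurate either level is.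

For this pair the rule is off by 0.5 kcal/mol, a miss within the 1.0 kcal/mol that covers eight pairs in ten; and the oxazol-2-yl member keeps the lower reaction energy from B3LYP-D3(BJ)/def2-SVP to B3LYP-D3(BJ)/def2-TZVP.

How often such an estimate holds was counted on some computed cases of the class; for further cases it may hold less often.

With the geometries unchanged, a better level, ωB97M-V/def2-TZVP, gives reaction energies of -40.9 kcal/mol for the hydrogen member and -46.3 kcal/mol for the oxazol-2-yl member.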